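Look at the two molecules before anything else, and ask which groups sit on the reacting atoms. The diene is `F[C:5]([CH:7]=[CH2:9])=[CH2:1]`. Its fluorine stands on the inner carbon C5; next to C5 lies the methylene end C1, and at the other end of the chain, beyond C7, lies the methylene end C9. The partner is `C/[CH:3]=[CH:4]/C#N`, with a methyl group on C3 and a cyano group on C4.

Which bonds can be made? There are two ways to pair the ends. In the meta pairing C9-C3 forms and C1-C4 forms, as in `F[C:5]([CH:7]=[CH2:9])=[CH2:1].C/[CH:3]=[CH:4]/C#N>>C[C@@H:3]1[CH2:9][CH:7]=[C:5](F)[CH2:1][C@H:4]1C#N`. In the para pairing C9-C4 forms and C1-C3 forms, as in `F[C:5]([CH:7]=[CH2:9])=[CH2:1].C/[CH:3]=[CH:4]/C#N>>C[C@H:3]1[CH2:1][C:5](F)=[CH:7][CH2:9][C@@H:4]1C#N`. In each case the reacting atoms form a ring of six atoms at the transition state, and each pairing comes in an exo and an endo shape. That gives you four paths: exo meta, endo meta, exo para, endo para.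

What would you say from the structures alone? The forecaster reasoned that the cyano group should draw density out of the double bond and leave C3 as the electrophilic end. It reasoned that the fluorine lone pair should feed the neighbouring terminus C1 more than the remote C9. The pairing of C1 with C3 was therefore expected to be the good match, and both para paths should lie below both meta paths. Within each pairing the forecaster thought that the endo shape would profit from the cyano group overlapping with the developing ring, so endo should come a little below exo.

Before any energy, one convention: barriers are counted from the separated molecules; unless something else is named they are given in electronic energy, in the gas phase, at ωB97M-V/def2-TZVP//B3LYP-D3(BJ)/def2-SVP. As to the ranking, the blind forecast that the barriers would rise in the order the endo para path, the exo para path, the endo meta path and the exo meta path does not hold: in rising order of the barrier in electronic energy above the separated molecules at ωB97M-V/def2-TZVP//B3LYP-D3(BJ)/def2-SVP in the gas phase: the exo para path, 21.0 kcal/mol; the exo meta path, 22.6 kcal/mol, and the endo para path, 23.0 kcal/mol, about the same; the endo meta path, 24.1 kcal/mol.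

Now follow each path to its saddle point, beginning with the geometry. The optimised exo meta structure shows 2.11 Å for C9-C3 and 2.40 Å for C1-C4 at the transition state of the exo meta path. For its endo sibling you find 2.16 Å for C9-C3 and 2.35 Å for C1-C4 at the transition state of the endo meta path. Turn to the para pairing: the exo structure has 2.42 Å for C9-C4 and 2.11 Å for C1-C3 at the transition state of the exo para path, and the endo one has 2.37 Å for C9-C4 and 2.15 Å for C1-C3 at the transition state of the endo para path. How far along the way do these structures stand? In the calculation, the transition state is early in all four paths.

What about the charges on the atoms that join? A word on terms: by bond order is meant the Wiberg bond order in the IAO basis, by charge the IAO charge, at B3LYP-D3(BJ)/def2-SVP. On the dienophile the exo para structure carries a charge of -0.07 e on C3 at the transition state of the exo para path and a charge of -0.22 e on C4. On the diene termini of that same structure there is a charge of -0.30 e on C1 and a charge of -0.23 e on C9. For contrast, the exo meta structure carries a charge of -0.08 e on C3 at the transition state of the exo meta path and a charge of -0.20 e on C4.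

Do the products tell the paths apart? Here are the reaction energies, in rising order of the reaction energy in electronic energy between the separate, relaxed molecules of the two sides at ωB97M-V/def2-TZVP//B3LYP-D3(BJ)/def2-SVP in the gas phase: the endo para path, -45.9 kcal/mol, and the exo para path, -45.9 kcal/mol, and the endo meta path, -45.3 kcal/mol, and the exo meta path, -45.3 kcal/mol, about the same.

Back to the barriers, and to the two shapes of the para pairing: the barrier in electronic energy above the separated molecules at ωB97M-V/def2-TZVP//B3LYP-D3(BJ)/def2-SVP in the gas phase of the exo para path lies 2.0 kcal/mol below that of the endo para path. All four paths lie within a range of 3.1 kcal/mol between the lowest and the highest value of the barrier in electronic energy above the separated molecules at ωB97M-V/def2-TZVP//B3LYP-D3(BJ)/def2-SVP in the gas phase in the series. That leaves the two exo paths to set side by side: the barrier in electronic energy above the separated molecules at ωB97M-V/def2-TZVP//B3LYP-D3(BJ)/def2-SVP in the gas phase of the exo meta path lies 1.6 kcal/mol above that of the exo para path. The outcome of the comparison is that the exo para path is favoured over the exo meta path, of the paths computed.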